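In `FC(F)(F)[C:9]#[N+:7][CH-:10][C:3]1=[C:4]([CH3:2])CCCC1>>FC(F)(F)/[CH:9]=[N:7]/[CH:10]=[C:3]1/CCCC[C:4]1=[CH2:2]`, H2-C9 forms and H2-C2 breaks. In the reactant, C2 is a methyl carbon on C4. C4 and C3 share the double bond of a six-membered ring, and C3 carries C10, the formally negative carbon beside the formally positive N7. C9 is triply bonded to N7 and bears the trifluoromethyl group. In the product, C4-C3 drops to a single bond, N7-C9 drops to a double bond, C2-C4 rises to a double bond, and C3-C10 rises to a double bond. As drawn, from left to right, this step is a [1,6] shift of hydrogen from a methyl group, cis to the dipole on the far carbon of the vinyl group, to the nitrile carbon of a C-vinyl nitrile ylide, giving a 2-azatriene.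

The saddle point and the minima on both sides were optimised at B3LYP-D3(BJ)/def2-SVP in gas phase, and every other level named here is a single point on those geometries. Two questions are open. How high is the barrier to the passage of H2 from C2 to C9? And how far does that number differ from level to level?

What follows is electronic energy at B3LYP-D3(BJ)/def2-SVP in the gas phase, with each barrier counted from the reactant at its lowest located minimum, wherever nothing else is named. The passage of H2 meets a 14.8 kcal/mol barrier above the reactant at its lowest located minimum, in electronic energy at B3LYP-D3(BJ)/def2-SVP in the gas phase. For the step as a whole, the calculation gives a reaction energy that comes to -19.6 kcal/mol between the reactant and the product, each at its lowest located minimum, in electronic energy at B3LYP-D3(BJ)/def2-SVP in the gas phase.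

The other levels come in the order of their names: two with the basis set of the geometry's own level, then three that carry a single functional across three basis sets.

The series opens with a 16.3 kcal/mol barrier above the reactant at its lowest located minimum, in electronic energy at B3LYP/def2-SVP//B3LYP-D3(BJ)/def2-SVP in the gas phase. Its companion for the whole step is a reaction energy that comes to -19.7 kcal/mol between the reactant and the product, each at its lowest located minimum, in electronic energy at B3LYP/def2-SVP//B3LYP-D3(BJ)/def2-SVP in the gas phase. Set against B3LYP-D3(BJ)/def2-SVP, B3LYP/def2-SVP//B3LYP-D3(BJ)/def2-SVP raises the barrier, counted from the reactant at its lowest located minimum, by 1.5 kcal/mol; both barriers are in electronic energy in the gas phase.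

Next stands a 15.9 kcal/mol barrier above the reactant at its lowest located minimum, in electronic energy at ωB97X-D/def2-SVP//B3LYP-D3(BJ)/def2-SVP in the gas phase. Beside it comes a reaction energy that comes to -21.1 kcal/mol between the reactant and the product, each at its lowest located minimum, in electronic energy at ωB97X-D/def2-SVP//B3LYP-D3(BJ)/def2-SVP in the gas phase. Set against B3LYP-D3(BJ)/def2-SVP, ωB97X-D/def2-SVP//B3LYP-D3(BJ)/def2-SVP raises the barrier, counted from the reactant at its lowest located minimum, by 1.1 kcal/mol; both barriers are in electronic energy in the gas phase.

The three remaining levels begin with an 18.1 kcal/mol barrier above the reactant at its lowest located minimum, in electronic energy at M06-2X/6-31G(d)//B3LYP-D3(BJ)/def2-SVP in the gas phase. The step as a whole then shows a reaction energy that comes to -22.2 kcal/mol between the reactant and the product, each at its lowest located minimum, in electronic energy at M06-2X/6-31G(d)//B3LYP-D3(BJ)/def2-SVP in the gas phase. Set against B3LYP-D3(BJ)/def2-SVP, M06-2X/6-31G(d)//B3LYP-D3(BJ)/def2-SVP raises the barrier, counted from the reactant at its lowest located minimum, by 3.3 kcal/mol; both barriers are in electronic energy in the gas phase.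

The second of the three brings a 19.2 kcal/mol barrier above the reactant at its lowest located minimum, in electronic energy at M06-2X/6-311+G(d,p)//B3LYP-D3(BJ)/def2-SVP in the gas phase. With it goes a reaction energy that comes to -22.3 kcal/mol between the reactant and the product, each at its lowest located minimum, in electronic energy at M06-2X/6-311+G(d,p)//B3LYP-D3(BJ)/def2-SVP in the gas phase. Set against B3LYP-D3(BJ)/def2-SVP, M06-2X/6-311+G(d,p)//B3LYP-D3(BJ)/def2-SVP raises the barrier, counted from the reactant at its lowest located minimum, by 4.4 kcal/mol; both barriers are in electronic energy in the gas phase.

The series closes with a 19.9 kcal/mol barrier above the reactant at its lowest located minimum, in electronic energy at M06-2X/def2-TZVP//B3LYP-D3(BJ)/def2-SVP in the gas phase. For the whole step there stands a reaction energy that comes to -21.8 kcal/mol between the reactant and the product, each at its lowest located minimum, in electronic energy at M06-2X/def2-TZVP//B3LYP-D3(BJ)/def2-SVP in the gas phase. Set against B3LYP-D3(BJ)/def2-SVP, M06-2X/def2-TZVP//B3LYP-D3(BJ)/def2-SVP raises the barrier, counted from the reactant at its lowest located minimum, by 5.1 kcal/mol; both barriers are in electronic energy in the gas phase.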